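What did the forecaster have in hand, and what was kept from it? It had the drawn structures, the list of bonds that change, and the question asked. It had no energy, no length and no bond order from any calculation.

The structures come first. In the naming used here, partner A is `Cl[C:7]1=[CH:8]C[CH:1]=[CH:2]1`, which bears C1, C2, C7 and C8, and partner B is `[O:4]=[CH:6]C(F)(F)F`, which bears O4 and C6. Partner A is a five-membered ring with two double bonds and a chlorine atom on C7. Partner B is an aldehyde that carries a trifluoromethyl group on C6. The whole step is `Cl[C:7]1=[CH:8]C[CH:1]=[CH:2]1.FC(F)(F)[CH:6]=[O:4]>>FC(F)(F)[C@@H:6]1[C@@H:8]2C[C@@H:1]([CH:2]=[C:7]2Cl)[O:4]1`. Two bonds form, C8-C6 and C1-O4, and the product is `FC(F)(F)[C@H]1O[C@@H]2C=C(Cl)[C@H]1C2`. At the saddle point the reacting atoms form a ring of six, and the approach studied is the exo one.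

What would somebody make of this with no program at hand? The forecaster reasoned that the trifluoromethyl group drains electron density from C6. It thought that this should make C6 a good acceptor for C8. The forecaster expected the carbon-carbon bond to run ahead of the carbon-oxygen bond, because it judged C6 to be the electrophilic site. The carbon-oxygen contact should therefore be the longer of the two at the saddle point, in the forecaster's view. For the barrier, the forecaster reasoned that the trifluoromethyl group would keep it below that of a plain aldehyde. It also thought that the exo approach and the entropic cost of joining two molecules would add to the climb. The forecaster assumed that the reaction would be exergonic and that the forming bonds would still be long. From this it concluded that the transition state should sit early on the path.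

Which of these things has to be known first? The geometry, and whether the stationary point is a saddle point at all. The optimised structure has a single imaginary frequency of 425i cm-1. How long is the carbon-carbon contact there? The calculation finds a C8-C6 distance of 1.93 Å at the transition state, against a C8-C6 distance of 1.56 Å at the product end of the path. On this length, the blind forecast of 2.10 Å for C8-C6 at the transition state was 0.17 Å too long. And the contact to oxygen? Here the saddle point shows a C1-O4 distance of 2.23 Å, and the path ends with a C1-O4 distance of 1.46 Å at the product end of the path. The blind forecast of 2.40 Å for C1-O4 at the transition state was 0.17 Å too long.

Which of the two contacts carries the motion across the saddle? In the computed mode, of the stretching of the two forming bonds in the imaginary mode, C8-C6 makes up 73%.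

A distance does not say how much of a bond is there, and for that a definition is needed: bond orders are Wiberg bond orders in the IAO basis and charges are IAO charges, at B3LYP-D3(BJ)/def2-SVP. With it in place, the bond order of C1-O4 at the transition state, 0.26, is smaller than that of C8-C6, 0.52. How far along its own change is each bond? By the computed orders, C8-C6 stands at 53% of its change in bond order at the transition state, and C1-O4 stands at 28% of its change in bond order. For the pair, the two forming bonds have made 41% of their change in bond order on average. That brings up the place of the saddle point on the path: the blind forecast that the transition state would be early does not hold: the transition state is central.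

The energies are left. What convention do they follow? For all of them, the level is ωB97M-V/def2-TZVP//B3LYP-D3(BJ)/def2-SVP in the gas phase and the energies are given in free energy (harmonic, 1 atm), unless something else is named; a barrier is counted from the separated molecules. What does the step return overall? The two sides are separated by a -1.5 kcal/mol reaction energy in free energy (harmonic, 1 atm) between the separate, relaxed molecules of the two sides at ωB97M-V/def2-TZVP//B3LYP-D3(BJ)/def2-SVP in the gas phase. How high is the climb? The saddle point stands for a 27.3 kcal/mol barrier in free energy (harmonic, 1 atm) above the separated molecules at ωB97M-V/def2-TZVP//B3LYP-D3(BJ)/def2-SVP in the gas phase. As to that height, the blind forecast of 22.0 kcal/mol for the barrier in free energy (harmonic, 1 atm) above the separated molecules at ωB97M-V/def2-TZVP//B3LYP-D3(BJ)/def2-SVP in the gas phase was 5.3 kcal/mol too low.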